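Question: how high is the barrier of the step below at each of three levels of theory, and how far do those barriers differ?

In `Cl[C:7]1=[CH:8][CH:3]=[CH:4]C1`, the chlorine sits on C7, which is double-bonded to C8. C3 is double-bonded to C4, C8 and C3 each carry one hydrogen, and a methylene group links C4 back to C7, closing a ring of five carbons. In `C1COC([CH:5]=[O:6])O1`, the carbonyl carbon C5 carries one hydrogen and is attached to a five-membered ring containing two oxygen atoms, the carbon next to C5 lying between those oxygens. O6 is the carbonyl oxygen.

The step as drawn is `Cl[C:7]1=[CH:8][CH:3]=[CH:4]C1.C1COC([CH:5]=[O:6])O1>>Cl[C@@:7]12C[C@@H:4]([CH:3]=[CH:8]1)[O:6][C@@H:5]2C1OCCO1`.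

As drawn, from left to right, this step is a hetero-Diels-Alder reaction of a diene with a heterodienophile.

C7-C5 forms, joining the chlorine-bearing carbon to the carbonyl carbon, and C4-O6 forms at the other end of the diene. C7-C8 drops to a single bond, and C3-C4 drops to a single bond. C8-C3 rises to a double bond, and C5-O6 drops to a single bond. The chlorine stays on C7, and O6 ends up as a ring oxygen bridging C4 and C5.

In the calculation, the saddle point and the minima on both sides were optimised at B3LYP-D3(BJ)/def2-SVP. The saddle point is exo, and its reacting atoms form a ring of six atoms. The levels PBE0-D3(BJ)/def2-SVP and ωB97X-D/6-311+G(d,p) enter as single points on those geometries.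

The setting, unless another is named: electronic energy, B3LYP-D3(BJ)/def2-SVP, the gas phase, with a barrier measured from the separated molecules.

What does a change of level do to the barrier of this step? Take the shifts in turn. In electronic energy in the gas phase, the change from B3LYP-D3(BJ)/def2-SVP to PBE0-D3(BJ)/def2-SVP//B3LYP-D3(BJ)/def2-SVP lowers the barrier, counted from the separated molecules, by 2.6 kcal/mol. The next shift concerns the third level: in electronic energy in the gas phase, the change from B3LYP-D3(BJ)/def2-SVP to ωB97X-D/6-311+G(d,p)//B3LYP-D3(BJ)/def2-SVP raises the barrier, counted from the separated molecules, by 6.5 kcal/mol.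

How high, then, is the barrier at each level? For this saddle point, the barrier in electronic energy above the separated molecules in the gas phase, always with the saddle point and the minima on both sides as optimised at B3LYP-D3(BJ)/def2-SVP, comes to 10.3 kcal/mol at B3LYP-D3(BJ)/def2-SVP, 7.7 kcal/mol at PBE0-D3(BJ)/def2-SVP and 16.8 kcal/mol at ωB97X-D/6-311+G(d,p).

Now the reaction energies. The calculation returns a reaction energy that comes to -15.9 kcal/mol between the separate, relaxed molecules of the two sides, in electronic energy at B3LYP-D3(BJ)/def2-SVP in the gas phase. Next comes a reaction energy that comes to -23.8 kcal/mol between the separate, relaxed molecules of the two sides, in electronic energy at PBE0-D3(BJ)/def2-SVP//B3LYP-D3(BJ)/def2-SVP in the gas phase. The third value is a reaction energy that comes to -15.1 kcal/mol between the separate, relaxed molecules of the two sides, in electronic energy at ωB97X-D/6-311+G(d,p)//B3LYP-D3(BJ)/def2-SVP in the gas phase.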